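`CC/[CH:9]=[N+:8](/C)[O-:3].COB(OC)[C:2]#[CH:6]`

I start with a ring of five atoms, the reacting atoms of the transition state: C9, N8 and O3 from one molecule, C2 and C6 from the other. I write the step down as drawn: `CC/[CH:9]=[N+:8](/C)[O-:3].COB(OC)[C:2]#[CH:6]>>CC[C@@H:9]1[N:8](C)[O:3][C:2](B(OC)OC)=[CH:6]1`. As drawn, from left to right, this step is a 1,3-dipolar cycloaddition of a nitrone to an alkyne.

Now I read the structures. On the left, C9 carries an ethyl group and a hydrogen and is double-bonded to N8. N8 carries a methyl group and the positive formal charge. O3 is bonded to N8 and carries the negative formal charge. In the other molecule, C6 carries a hydrogen, and C2 carries boron with two methoxy groups. Two bonds form: C9-C6 and O3-C2. C9-N8 drops to a single bond. C6-C2 is drawn triple on the left and double on the right. The product is a five-membered ring, with the boron group on C2 and the ethyl group on C9.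

I have one saddle point to place. How high does it stand? Which energy do I mean by high? What does each term beside the electronic energy do to that number? And where does the step lead?

I settle the convention now: energies are given in electronic energy at ωB97M-V/def2-TZVP//B3LYP-D3(BJ)/def2-SVP in the gas phase and a barrier is counted from the separated molecules, unless something else is named. I begin with the bare number. The saddle point has a barrier that comes to 9.8 kcal/mol above the separated molecules, in electronic energy at ωB97M-V/def2-TZVP//B3LYP-D3(BJ)/def2-SVP in the gas phase.

Now the next term. Zero-point energy is the vibrational energy that a molecule keeps even in its lowest state. With that term in, I write down a barrier that comes to 10.7 kcal/mol above the separated molecules, in electronic energy with zero-point energy at ωB97M-V/def2-TZVP//B3LYP-D3(BJ)/def2-SVP in the gas phase.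

Enthalpy is the next kind on my list. Here the step shows a barrier that comes to 10.2 kcal/mol above the separated molecules, in enthalpy at ωB97M-V/def2-TZVP//B3LYP-D3(BJ)/def2-SVP in the gas phase. I note the matching shift as well. At B3LYP-D3(BJ)/def2-SVP in the gas phase, enthalpy in place of electronic energy moves the barrier, counted from the separated molecules, by 0.4 kcal/mol: the two values count as about the same.

Then I turn to free energy. The same saddle point now has a barrier that comes to 24.0 kcal/mol above the separated molecules, in free energy (harmonic, 1 atm) at ωB97M-V/def2-TZVP//B3LYP-D3(BJ)/def2-SVP in the gas phase. At B3LYP-D3(BJ)/def2-SVP in the gas phase, free energy (harmonic, 1 atm) in place of electronic energy raises the barrier, counted from the separated molecules, by 14.2 kcal/mol.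

Next I change the treatment of the low modes. That choice gives a barrier that comes to 24.6 kcal/mol above the separated molecules, in free energy (low modes after Grimme, 1 atm) at ωB97M-V/def2-TZVP//B3LYP-D3(BJ)/def2-SVP in the gas phase.

Last comes the standard state. I take the harmonic treatment again and write a barrier that comes to 22.1 kcal/mol above the separated molecules, in free energy (harmonic, 1 M) at ωB97M-V/def2-TZVP//B3LYP-D3(BJ)/def2-SVP in the gas phase. The low modes treated the other way give a barrier that comes to 22.7 kcal/mol above the separated molecules, in free energy (low modes after Grimme, 1 M) at ωB97M-V/def2-TZVP//B3LYP-D3(BJ)/def2-SVP in the gas phase.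

That places the saddle point. Now I go on to the product.

The path ends with a -32.1 kcal/mol reaction energy between the minima at the two ends of the path, in electronic energy at B3LYP-D3(BJ)/def2-SVP in the gas phase. The calculation closes on a -34.2 kcal/mol reaction energy between the minima at the two ends of the path, in electronic energy at ωB97M-V/def2-TZVP//B3LYP-D3(BJ)/def2-SVP in the gas phase.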